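Note to self, the step in question: `N1(C(=O)[C@H]([C@@H]1[C@@]([NH+:6]1CCCC1)(OCC(F)(F)F)[O-:7])CC)S(=O)(=O)c1ccc(C)cc1.[nH:9]1[c:4](cccc1)=[O:10]>>C(C(F)(F)F)O[C@]([OH:7])([N:6]1CCCC1)[C@@H]1N(C(=O)[C@H]1CC)S(=O)(=O)c1ccc(cc1)C.[c:4]1([OH:10])cccc[n:9]1`.

The forecaster thought at once of the pyridone as a shuttle with two ends. What happens here is a proton relay through 2-pyridone which converts a zwitterionic tetrahedral adduct into the neutral form.

Reading the drawing: in the substrate one carbon carries O7, N6, a trifluoroethoxy group and the four-membered lactam ring, whose nitrogen bears a toluenesulfonyl group. N6 sits in a five-membered ring and carries H6 and a formal plus charge, while O7 carries a formal minus charge. In the pyridone, N9 carries H9 and C4 carries O10 as a carbonyl oxygen. On the product side O7 bears the former H9, N6 is neutral and bare of hydrogen, and the pyridone has become the hydroxypyridine, with the former H6 on O10 and no hydrogen on N9. Two bonds form, O7-H9 and H6-O10, and two break, N6-H6 and N9-H9.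

The forecaster reasoned that separated charges on nearby atoms would be very costly, so the substrate should lie high in energy. It expected neutralisation to be strongly favourable, even with a price to pay for turning the pyridone into the hydroxypyridine. The forecaster pictured H9 pulled toward O7 and H6 toward O10 in the reactant. The forecaster inferred its barrier from these points. The two transfers should be concerted but asynchronous. The forecaster argued that O7 was the strongest base present, so H9 should leave N9 first. It expected a pyridonate-like ring with added charge on O10. It thought that this charge would then pull H6 off N6. At the saddle point H9 should be roughly shared between N9 and O7, and clearly stretched from N9. The bond from H6 to O10 should be partly made and long.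

OrbMol v2 (a neural network potential) provided both energies and geometries. Barriers count from the minimum at the start of the path, as gas-phase electronic energy, if nothing else is said; at the reactant end the molecules form a single complex.

The calculation gives this step a barrier that comes to 4.7 kcal/mol. The blind guess of 3.0 kcal/mol for the barrier was 1.7 kcal/mol too low. One initial conformer lies behind the barrier.

Now the bonds, picture by picture. In the reactant we have an N9-H9 separation of 1.05 Å at the reactant end and N6-H6 at 1.05 Å at the reactant end of the path. In the product, the two new bonds appear as O7-H9 at 1.00 Å at the end of the path and H6-O10 at 1.02 Å in the path's last minimum. The bond orders are of Wiberg's kind, computed with GFN2-xTB. Next come O7-H9 at 1.14 Å at the saddle point and N6-H6 at 1.10 Å in the transition state. The same pair appears as O7-H9 with a bond order of 0.51 and N6-H6 with a bond order of 0.68. Inside the pyridone the structure shows O10-C4 with a bond order of 1.38. The pyridone nitrogen's bond to its proton comes with N9-H9 with a bond order of 0.36 and N9-H9 at 1.36 Å at the saddle. The forecast of 1.40 Å for N9-H9 lay 0.04 Å too long. On the pyridone's oxygen, the calculation gives H6-O10 with a bond order of 0.21 and H6-O10 at 1.46 Å at the saddle. The forecast of 1.35 Å for H6-O10 turned out 0.11 Å too short. The potential was trained to match ωB97M-V/def2-TZVPD. The energy of the saddle point was lowered by three tenths of a kcal/mol, to agree with DFT on steps of this kind.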